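Let us begin with the ring of five atoms in which the bonds change, and here is the step that holds it: `COC[N:2]=[N+:8]=[N-:3].N#C[C:5](C#N)=[CH2:1]>>COC[N:2]1[N:8]=[N:3][CH2:1][C:5]1(C#N)C#N`. Read the labels with me. N2, N8 and N3 make up the azide chain, and N2 carries the methoxymethyl group. C1 is the methylene end of the alkene, and C5 is the carbon that bears two cyano groups. Two bonds form: N2-C5 and N3-C1. C5-C1 drops to a single bond, and N2-N8 drops to a single bond too. The step drawn here, read from left to right, is a 1,3-dipolar cycloaddition of an azide to an alkene.

Now, how high is the barrier of this step? You will hear several numbers for one saddle point, all of them correct. Which kind of energy is meant, and from which starting point does the count run? Take these questions in turn, and fix a convention before any number. What follows is electronic energy at ωB97M-V/def2-TZVP on geometries from B3LYP-D3(BJ)/def2-SVP in the gas phase, with each barrier counted from the separated molecules, wherever nothing else is named. On that convention the step has a barrier that comes to 17.8 kcal/mol in electronic energy above the separated molecules at ωB97M-V/def2-TZVP//B3LYP-D3(BJ)/def2-SVP in the gas phase.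

Now walk through the kinds of energy, one at a time. What do you find once zero-point energy comes in? The step has a barrier that comes to 18.7 kcal/mol in electronic energy with zero-point energy above the separated molecules at ωB97M-V/def2-TZVP//B3LYP-D3(BJ)/def2-SVP in the gas phase. And with enthalpy? You reach a barrier that comes to 18.2 kcal/mol in enthalpy above the separated molecules at ωB97M-V/def2-TZVP//B3LYP-D3(BJ)/def2-SVP in the gas phase. The next quantity is the one that enters the rate of a step: the reversible work, at constant temperature and pressure, of carrying the reactants up to the saddle point. For this step you meet a barrier that comes to 31.1 kcal/mol in free energy (harmonic, 1 atm) above the separated molecules at ωB97M-V/def2-TZVP//B3LYP-D3(BJ)/def2-SVP in the gas phase. What about the low modes? Change their treatment and you read a barrier that comes to 31.7 kcal/mol in free energy (low modes after Grimme, 1 atm) above the separated molecules at ωB97M-V/def2-TZVP//B3LYP-D3(BJ)/def2-SVP in the gas phase. The standard state comes next. The harmonic treatment now gives a barrier that comes to 29.2 kcal/mol in free energy (harmonic, 1 M) above the separated molecules at ωB97M-V/def2-TZVP//B3LYP-D3(BJ)/def2-SVP in the gas phase. The other treatment of the low modes gives a barrier that comes to 29.8 kcal/mol in free energy (low modes after Grimme, 1 M) above the separated molecules at ωB97M-V/def2-TZVP//B3LYP-D3(BJ)/def2-SVP in the gas phase.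

Now the second question: from where do you count? Everything so far started at the separated molecules. The two partners also form a complex, and you may start the count there. Start at that point and you find a barrier that comes to 21.5 kcal/mol in electronic energy above the complex of the two partners at ωB97M-V/def2-TZVP//B3LYP-D3(BJ)/def2-SVP in the gas phase. Turn to free energy and you find a barrier that comes to 24.1 kcal/mol in free energy (harmonic, 1 M) above the complex of the two partners at ωB97M-V/def2-TZVP//B3LYP-D3(BJ)/def2-SVP in the gas phase. How far apart do the two zeros lie? Counted from the complex of the two partners the barrier in electronic energy at B3LYP-D3(BJ)/def2-SVP in the gas phase is 6.4 kcal/mol higher than counted from the separated molecules. One caution: in a basis of this size each partner borrows the other's basis functions once the two are close, which lowers the complex and the transition state by a few kcal/mol against the separated molecules (basis-set superposition).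

Where does the step lead? The path shows a reaction energy that comes to -11.2 kcal/mol in electronic energy between the minima at the two ends of the path at B3LYP-D3(BJ)/def2-SVP in the gas phase. The step ends with a reaction energy that comes to -17.8 kcal/mol in electronic energy between the minima at the two ends of the path at ωB97M-V/def2-TZVP//B3LYP-D3(BJ)/def2-SVP in the gas phase.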